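In the reactant `[H]/N=[C:1](/C)[C:7](=C)[CH:6]=[O:5]`, C1 is an imine carbon: it carries a doubly bonded nitrogen with one hydrogen, a methyl group, and a single bond to C7. C7 in turn bears a terminal methylene group and the aldehyde carbon C6, whose oxygen is O5. In the product `[H]/N=[C:1](/C)[O:5][CH:6]=[C:7]=C` the same imine carbon, still with its nitrogen and its methyl group, is attached to O5, and the chain from C6 through C7 to the methylene end is drawn with two cumulated double bonds. Reading one structure against the other gives the changes. C1-O5 forms. C1-C7 breaks. C7-C6 rises to a double bond. C6-O5 drops to a single bond. The atoms C1, C7, C6 and O5 are the ones involved, and at the transition state the reacting atoms form a ring of four.

From the structures alone, the forecaster pictured C1 bonded to both C7 and O5 in this small ring. The forecaster reasoned that C1 would be electrophilic and that a lone pair on O5 should begin to bond to it while the old bond was still short, so that making the new bond would come before breaking the old one. It reasoned that the product should lie above the reactant, but that the ring would force both bonds to be partly changed at the saddle point, so the transition state was expected to be central. A single saddle with continuous motion and no intermediate was expected, that is, a path in one stage. For the barrier, the forecaster thought that the lone pair on O5 and the electrophilic C1 would ease the shift, and it guessed a value that heating could still overcome.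

Two conventions are needed for the walk along the path: by bond order is meant the Wiberg bond order in the IAO basis, and barriers are counted from the minimum at the reactant end of the path; unless something else is named they are given in electronic energy, in the gas phase, at B3LYP-D3(BJ)/def2-SVP. The place to look at the reactant end is the gap between C1 and O5, set beside the bond that still ties C1 to C7: 3% into the stretch of the path in which the bonds change, the electronic energy at B3LYP-D3(BJ)/def2-SVP in the gas phase stands at 23.3 kcal/mol above the minimum at the reactant end of the path; C1-O5 is 2.23 Å long (bond order 0.04), C1-C7 is 1.62 Å long (0.91). The top of the profile comes next. The calculation finds a 71.1 kcal/mol barrier in electronic energy above the minimum at the reactant end of the path at B3LYP-D3(BJ)/def2-SVP in the gas phase. A second functional on the same geometry gives a 74.8 kcal/mol barrier in electronic energy above the minimum at the reactant end of the path at ωB97M-V/def2-TZVP//B3LYP-D3(BJ)/def2-SVP in the gas phase. On the height of the climb, the blind forecast of 33.0 kcal/mol for the barrier in electronic energy above the minimum at the reactant end of the path at B3LYP-D3(BJ)/def2-SVP in the gas phase came out 38.1 kcal/mol too low. Where does this summit lie among the bond changes? The blind forecast that the transition state would be central holds: judged by how far the bond changes have come, the transition state is central. Beyond the summit the same two contacts of C1 are the ones to inspect again: 74% into the stretch of the path in which the bonds change, the electronic energy at B3LYP-D3(BJ)/def2-SVP in the gas phase stands at 59.4 kcal/mol above the minimum at the reactant end of the path; C1-O5 is 1.62 Å long (bond order 0.73), C1-C7 is 2.22 Å long (0.13). As to the sequence of the two bonds at C1, the blind forecast that C1-O5 would change before C1-C7 along the path is one that the bond orders above lean against: they put C1-C7 ahead, though not by enough on every measure for a firm call. For the overall form of the profile, the forecast that the path would run in one stage holds: the path runs in one stage.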